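What exactly changes in this step, atom by atom, and what can I carry over to a further step of its kind?

Start with the groups on the reacting atoms as the drawing has them, and keep the labelled reaction in view: `C[C:7](=[CH2:4])[C-:2](c1cccc(Cl)c1)[N+:3](C)=[CH2:1]>>C[C:7]1=[C:2](c2cccc(Cl)c2)[N:3](C)[CH2:1][CH2:4]1`. The step drawn here, read from left to right, is a 1,5-electrocyclisation of a C-vinyl azomethine ylide.

On the left side the molecule is open-chain apart from its aryl ring and carries two formal charges, a negative one on C2 and a positive one on N3. C2 bears a meta-chlorophenyl group and is bonded to both N3 and C7. N3 bears a methyl group and is double-bonded to C1, a methylene end. C7 bears a methyl group and is double-bonded to C4, the other methylene end. The molecule on the right side is neutral and holds a five-membered ring with one nitrogen in it. The one new bond is C1-C4, joining the two methylene ends. No drawn bond breaks outright: N3-C1 drops to a single bond, C7-C4 drops to a single bond, and C2-C7 rises to a double bond.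

Each reaction energy is taken between the reactant and the product, each at its lowest located minimum; the two levels differ in how the energy is computed, not in the structures: the geometries are those of B3LYP-D3(BJ)/def2-SVP; the energies are electronic, in the gas phase. This step's reaction energy reads -46.6 kcal/mol at M06-2X/def2-TZVP and -50.6 kcal/mol at ωB97M-V/def2-TZVP: the reaction energy shifts by -4.0 kcal/mol. For this class (169 counted steps), the same change of level shifts the reaction energy by -3.5 kcal/mol in the median, by -4.4 kcal/mol to -2.1 kcal/mol in eight of ten; this step is among those counted and lies inside that span. For a further step of this class, the estimate of the reaction energy at ωB97M-V/def2-TZVP is the value at M06-2X/def2-TZVP less 3.5 kcal/mol, usually to within 1.4 kcal/mol, as far as that span reaches from the median; the margin is on the shift between the two levels alone, not on how accurate either level is. Worked on this step, -46.6 kcal/mol less 3.5 kcal/mol makes -50.1 kcal/mol, against -50.6 kcal/mol at ωB97M-V/def2-TZVP, a gap of 0.5 kcal/mol, inside the margin; taken over unchanged, the value at M06-2X/def2-TZVP would lie 4.0 kcal/mol from the one at ωB97M-V/def2-TZVP.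

How often such an estimate holds was counted on some computed cases of the class; for further cases it may hold less often.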